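`C[C:2]1([CH3:9])C[C@@H:3]1[CH3:7]`

A: Here is a ring of three carbons with two methyl groups on C2 and one methyl group on the neighbouring C3; the remaining ring atom is a methylene group: `C[C:2]1([CH3:9])C[C@@H:3]1[CH3:7]>>C[C:2](C[CH:3]=[CH2:7])=[CH2:9].[H][H]`.

B: So C9 is one of the methyl carbons on C2, and C7 is the methyl carbon on C3. Both flank the ring bond C3-C2. Which hydrogens leave?

A: H9 from C9 and H7 from C7, and they leave as a hydrogen molecule. C3-C2 breaks and the ring opens. C7-H7 breaks, C9-H9 breaks and H7-H9 forms. C7-C3 rises to a double bond, as does C2-C9.

B: And what do the reacting atoms look like at the saddle point?

A: There they form a ring of six atoms: H9, H7, C7, C3, C2 and C9. That saddle point and the minima on both sides were optimised at B3LYP-D3(BJ)/def2-SVP. Every other level is a single point on those structures.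

B: Then two questions are open. How high is the barrier at the level of the optimisation, and what does each of the other levels give for it?

A: Barriers are counted from the minimum at the reactant end of the path; unless something else is named they are given in electronic energy, in the gas phase, at B3LYP-D3(BJ)/def2-SVP. The optimisation's own level yields a barrier of 66.3 kcal/mol in electronic energy above the minimum at the reactant end of the path at B3LYP-D3(BJ)/def2-SVP in the gas phase. One single point comes out with a barrier of 75.1 kcal/mol in electronic energy above the minimum at the reactant end of the path at M06-2X/def2-TZVP//B3LYP-D3(BJ)/def2-SVP in the gas phase. The remaining single point comes out with a barrier of 74.7 kcal/mol in electronic energy above the minimum at the reactant end of the path at ωB97M-V/def2-TZVP//B3LYP-D3(BJ)/def2-SVP in the gas phase.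

B: Now the reaction energies, in the same order.

A: For opening the ring and releasing the hydrogen molecule, the calculation finds a reaction energy of 33.8 kcal/mol in electronic energy between the minima at the two ends of the path at B3LYP-D3(BJ)/def2-SVP in the gas phase. The next single point yields a reaction energy of 35.1 kcal/mol in electronic energy between the minima at the two ends of the path at M06-2X/def2-TZVP//B3LYP-D3(BJ)/def2-SVP in the gas phase. The last one yields a reaction energy of 34.3 kcal/mol in electronic energy between the minima at the two ends of the path at ωB97M-V/def2-TZVP//B3LYP-D3(BJ)/def2-SVP in the gas phase.

B: Back to the barrier. What is the shift at each single point, taken against the level of the optimisation?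

A: Set against B3LYP-D3(BJ)/def2-SVP, M06-2X/def2-TZVP//B3LYP-D3(BJ)/def2-SVP raises the barrier, counted from the minimum at the reactant end of the path, by 8.9 kcal/mol, both in electronic energy in the gas phase.

B: And the remaining one?

A: Set against B3LYP-D3(BJ)/def2-SVP, ωB97M-V/def2-TZVP//B3LYP-D3(BJ)/def2-SVP raises the barrier, counted from the minimum at the reactant end of the path, by 8.5 kcal/mol, both in electronic energy in the gas phase.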